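I start from the bonds in `CC[S@@:5]([CH2:6][CH3:1])=[N:9]S(=O)(=O)COC>>[CH2:1]=[CH2:6].CC[S:5][NH:9]S(=O)(=O)COC`. H1-N9 has to form. H1-C1 and C6-S5 have to break. C1-C6 rises to a double bond, and S5-N9 drops to a single bond. I check the connections: H1 is on C1, C1 is bonded to C6, C6 is bonded to S5, and S5 is double-bonded to N9. S5 keeps its other ethyl group, and N9 keeps its sulfonyl group. As drawn, from left to right, this step is a syn elimination of a sulfilimine over five centres, the nitrogen taking the beta hydrogen, giving an alkene and a sulfenamide.

Now I fix the geometries. The saddle point and the minima on both sides were optimised at B3LYP-D3(BJ)/def2-SVP, and every other level here is a single point on those geometries. I have four questions. How high is the barrier at the geometry's own level? What do the other two levels give for it? What do the three levels give for the reaction energy? How large is each shift? I settle my convention: unless something else is named, barriers are counted from the reactant at its lowest located minimum and given in electronic energy, in the gas phase, at B3LYP-D3(BJ)/def2-SVP.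

I begin at the geometry's own level. The calculation gives a 24.6 kcal/mol barrier above the reactant at its lowest located minimum, in electronic energy at B3LYP-D3(BJ)/def2-SVP in the gas phase. I keep the geometries and take the next single point, which yields a 27.5 kcal/mol barrier above the reactant at its lowest located minimum, in electronic energy at B3LYP/6-31G(d)//B3LYP-D3(BJ)/def2-SVP in the gas phase. Then I turn to another functional and basis set, and the computed value is a 31.8 kcal/mol barrier above the reactant at its lowest located minimum, in electronic energy at PBE0-D3(BJ)/def2-TZVP//B3LYP-D3(BJ)/def2-SVP in the gas phase.

Next I look at the two sides of the step, each molecule on its own. I start again from the geometry's own level, with a reaction energy that comes to 3.5 kcal/mol between the separate, relaxed molecules of the two sides, in electronic energy at B3LYP-D3(BJ)/def2-SVP in the gas phase. The next single point brings a reaction energy that comes to -0.1 kcal/mol between the separate, relaxed molecules of the two sides, in electronic energy at B3LYP/6-31G(d)//B3LYP-D3(BJ)/def2-SVP in the gas phase. The last one brings a reaction energy that comes to 12.8 kcal/mol between the separate, relaxed molecules of the two sides, in electronic energy at PBE0-D3(BJ)/def2-TZVP//B3LYP-D3(BJ)/def2-SVP in the gas phase.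

I return to the saddle point for the shifts, in the same order. Set against B3LYP-D3(BJ)/def2-SVP, B3LYP/6-31G(d)//B3LYP-D3(BJ)/def2-SVP raises the barrier, counted from the reactant at its lowest located minimum, by 2.9 kcal/mol; both barriers are in electronic energy in the gas phase. I take the remaining level the same way: set against B3LYP-D3(BJ)/def2-SVP, PBE0-D3(BJ)/def2-TZVP//B3LYP-D3(BJ)/def2-SVP raises the barrier, counted from the reactant at its lowest located minimum, by 7.2 kcal/mol; both barriers are in electronic energy in the gas phase.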